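Three bonds have to be made or broken in `O=[N+]([O-])c1ccc(C[C:3]#[CH:2])cc1.C[BH:8]C>>C[B:8](C)/[CH:2]=[CH:3]/Cc1ccc([N+](=O)[O-])cc1`: C2-B8 and C3-H8 are new on the product side, and B8-H8 is gone. As drawn, from left to right, this step is a hydroboration of an alkyne by a free monomeric borane, boron and hydrogen adding to one side over four centres.

The alkyne on the left is built on a benzene ring with two substituents on opposite ring carbons. One is a nitro group. The other is a methylene group, and its carbon is joined to C3. C3 is triply bonded to C2, the end carbon of the chain, which carries one hydrogen. The second molecule on the left is dimethylborane: B8 bears two methyl groups and H8, three substituents in all. The right side is one molecule, an alkenylborane that holds every atom of both reactants. H8 passes from B8 to C3. B8 is attached in the product to its two methyl groups and to C2, the alkyne carbon that bore a hydrogen on the left. C2 keeps that hydrogen beside B8, and C3 bears the former H8 and the methylene carbon, which gives each alkene carbon one hydrogen. The link between C2 and C3 is a triple bond on the left and a double bond on the right. Across that double bond, as drawn, B8 and H8 stand cis to each other, and B8 and the methylene carbon stand trans.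

By reaction energy is meant the difference between the separate, relaxed molecules of the two sides; both levels are run on one set of geometries, from B3LYP-D3(BJ)/def2-SVP; the comparison is of electronic energies in the gas phase. For this step the calculation gives a reaction energy of -54.8 kcal/mol at B3LYP-D3(BJ)/def2-SVP and of -51.1 kcal/mol at ωB97M-V/def2-TZVP: the reaction energy shifts by +3.7 kcal/mol. Over 155 counted steps of this class, the same change of level shifts the reaction energy by +3.7 kcal/mol in the median, by +2.9 kcal/mol to +4.3 kcal/mol in eight of ten; among those counted, this step lies inside that span. As to a further step of the class, its reaction energy at B3LYP-D3(BJ)/def2-SVP plus 3.7 kcal/mol stands for the one at ωB97M-V/def2-TZVP, with a margin of 0.8 kcal/mol, as far as that span reaches from the median; the margin tells how well the one level can stand in for the other in this class, not how accurate either is. On this step -54.8 kcal/mol plus 3.7 kcal/mol gives -51.1 kcal/mol, which is the value computed at ωB97M-V/def2-TZVP to the tenth; without the median shift the two values lie 3.7 kcal/mol apart.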